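`[CoH:3]<-1(<-[C-]#[O+])(<-[P:4](C)(c2ccccc2)C)(<-[C-]#[O+])<-[CH2:2]=[CH:1]1C[C@@]1(O[C@@H](n2ccc([nH]c2=O)=O)[C@H](O)[C@@H]1O)CO`

Next to the metal sit a hydride, H3, and an alkene held side-on through C1 and C2, and C1 carries a methylene link to a sugar ring that bears uracil. Your question was this: how steep is the climb when H3 moves over to that alkene? Here is the step: `[CoH:3]<-1(<-[C-]#[O+])(<-[P:4](C)(c2ccccc2)C)(<-[C-]#[O+])<-[CH2:2]=[CH:1]1C[C@@]1(O[C@@H](n2ccc([nH]c2=O)=O)[C@H](O)[C@@H]1O)CO>>[Co:3](<-[P:4](C)(C)c1ccccc1)([C@@H:1]([CH3:2])C[C@]1([C@@H](O)[C@@H](O)[C@@H](O1)n1ccc(=O)[nH]c1=O)CO)(<-[C-]#[O+])<-[C-]#[O+]`. Read the metal's shell first, then the move. In the starting complex Co3 holds dimethylphenylphosphine and two carbon monoxide ligands. At the start P4 stands opposite H3 on Co3, and at the end it stands beside H3. The alkene starts turned across the bond from Co3 to H3 and must line up on the way. Now the move itself. As drawn, the step is an insertion of an alkene into a cobalt-hydrogen bond that gives the branched alkyl. C2-H3 forms, and Co3-H3 and Co3-C2 pass into an agostic contact. Coordinates and energies were obtained with the neural network potential OrbMol v2; OrbMol v2 imitates ωB97M-V/def2-TZVPD, and a small network trained at this level on similar steps corrected both geometries and energies. The complex was treated as a singlet at all three points.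

The forecaster was given the structures, the type of step, the method and a remark on the start, but no number. The forecaster reasoned that the alkene had to turn about its axis to the metal first, and it judged that this turn gave up some back-donation from cobalt and made up a good part of the barrier. It expected the hydrogen shift itself to be easy, as a hydride on a first-row metal beside a bound alkene tended to migrate with little resistance, and it reasoned that the strong phosphine donor weakened and enriched the Co3-H3 bond. It judged that the carbon monoxides kept the metal fairly electron-poor and stabilised the unsaturated alkyl, which it expected to keep a contact with the new methyl group. Against this, the forecaster weighed the branched outcome, which put the metal on C1 with its sugar-bearing chain. It reasoned that this chain crowded the phosphine and a carbonyl as the alkene turned and C1 tightened to cobalt, and it added that cost to the total. It therefore settled on a low barrier. For the transition state it expected a compact, early-to-middle arrangement of the metal, H3 and C2, with H3 still firmly on cobalt and the contact between C2 and H3 only beginning to develop.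

Here is what the calculation gave, and with it your answer. The measure is gas-phase electronic energy, from the starting form. The step takes a climb of 7.6 kcal/mol to the saddle point. The barrier rests on a single starting conformer. On the barrier the forecaster gave 11.0 kcal/mol, which is 3.4 kcal/mol too high. Now compare the ends of the step. The end lies at 0.0 kcal/mol against the start, which counts as level. Follow the hydrogen on its way across. C2-H3 is 1.63 Å at the transition state and 1.16 Å in the second minimum. The guess of 1.65 Å for C2-H3 in the transition state was 0.02 Å too long. Its old bond to the metal tells the other side of the story. In the first minimum Co3-H3 is 1.46 Å, at the saddle point 1.50 Å, in the second minimum 1.76 Å. For Co3-H3 at the saddle the guess came to 1.53 Å, 0.03 Å too long. The carbon that receives H3 comes next. Co3-C2 is 2.06 Å in the first minimum, 2.11 Å at the saddle and 2.21 Å in the second minimum. Then look at the alkene and its other carbon. C1-C2 is 1.40 Å in the first minimum, 1.40 Å at the saddle point and 1.50 Å in the second minimum. Co3-C1 is 2.07 Å at the transition state and 1.95 Å in the second minimum. Last, take the phosphine and the angle at the metal. At the saddle point Co3-P4 stands at 2.18 Å; it is 2.21 Å in the first minimum and 2.17 Å in the second minimum. At the saddle point the angle C1-Co3-H3 comes to 87°. At the end H3 and C2 are held by Co3 in an agostic contact, which the drawing omits. Carry these lines with the answer. Zero-point energy is not part of the electronic energies, while a hydrogen moves in this step. One arrangement of the ligands was computed. No other reactive group of the molecule was tried. Just this one step of the cycle was computed. Which carbon ends on cobalt was set by the drawing and not found by the calculation.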